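At the reactant end of the path stands `[H]/N=[CH:3]/[NH:5]N`, with every bond as drawn. C3 carries the hydrogen H3 and is doubly bonded to an imine nitrogen. It is also singly bonded to N5. N5 carries the hydrogen H5 and an amino group. The products are `[H][H]` and `N=[C:3]=[N:5]N`, so the whole step reads `[H]/N=[CH:3]/[NH:5]N>>[H][H].N=[C:3]=[N:5]N`. Three bonds are made or lost as drawn. C3-H3 breaks. N5-H5 breaks. H5-H3 forms. In the drawn structures N5-C3 rises to a double bond, which leaves C3 with two cumulated double bonds in the heavy product. The two hydrogens leave from neighbouring atoms, and the reacting atoms C3, N5, H5 and H3 form a ring of four atoms at the transition state.

Several things are open. Do the two bonds to hydrogen give way one after the other, and if so, in which sequence? Where on the path does the transition state lie? How high is the barrier?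

Two conventions are needed for what comes next. On the bonding, the charges are IAO charges and the bond orders are of Wiberg's kind, in the IAO basis. On the energies, barriers are counted from the minimum at the reactant end of the path; unless something else is named they are given in electronic energy, in the gas phase, at B3LYP-D3(BJ)/def2-SVP.

The place to start looking is near the beginning of the stretch, at the distance between the two hydrogens and at the two bonds that hold them. The calculation finds that at 8% of the stretch of the path in which the bonds change the electronic energy at B3LYP-D3(BJ)/def2-SVP in the gas phase is 40.2 kcal/mol above the minimum at the reactant end of the path, with H5-H3 at 1.66 Å (bond order 0.01), C3-H3 at 1.12 Å (0.89), N5-H5 at 1.25 Å (0.72).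

The next thing to look at is the region of the saddle point, where the same three distances and bond orders are read again. As to its position, the transition state comes at 47% of the stretch of the path in which the bonds change. Close to it on the product side, at 50% of the stretch of the path in which the bonds change the electronic energy at B3LYP-D3(BJ)/def2-SVP in the gas phase is 79.4 kcal/mol above the minimum at the reactant end of the path, with H5-H3 at 0.94 Å (bond order 0.42), C3-H3 at 1.35 Å (0.46), N5-H5 at 1.71 Å (0.19).

The question of sequence concerns the two bonds to hydrogen that are lost. In the computed path, along the path N5-H5 changes before C3-H3. The new bond between the two hydrogens can be set against the bond from N5 as well, and here along the path H5-H3 lags behind N5-H5. The midpoints of change locate this on the path: N5-H5 is half changed at 31% of the stretch of the path in which the bonds change, while C3-H3 is half changed at 50% of that stretch. As to the overall shape, the path runs in one stage.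

What remains is the height of the climb through the ring of four atoms. The path itself shows a 79.6 kcal/mol barrier in electronic energy above the minimum at the reactant end of the path at B3LYP-D3(BJ)/def2-SVP in the gas phase. A single-point energy on the same geometries yields an 86.3 kcal/mol barrier in electronic energy above the minimum at the reactant end of the path at ωB97M-V/def2-TZVP//B3LYP-D3(BJ)/def2-SVP in the gas phase.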